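In `C[C:2]1(C)[CH:4]=[C:9](c2ccccn2)[CH:7]=[CH:6][S:1]1>>C[C:2](C)=[CH:4]/[C:9](c1ccccn1)=[CH:7]\[CH:6]=[S:1]`, the one bond that has to break is S1-C2, and every other change is a shift of double bonds along the atoms of the ring.

The step drawn here, read from left to right, is a six-electron ring opening of a 2H-thiopyran, in which the bond from sulfur to the saturated ring carbon breaks, to an open-chain thiocarbonyl compound with a cis middle double bond.

The reactant is a six-membered ring of S1, C2, C4, C9, C7 and C6, with sulfur as its one heteroatom. C2 bears two methyl groups and is bonded to S1 and C4. The ring holds two carbon-carbon double bonds, C4-C9 and C7-C6, linked through the single bond C9-C7. C4, C7 and C6 each carry one hydrogen. C9 carries a pyridyl group, attached through the pyridine carbon next to the ring nitrogen. Across the step, C2-C4 rises to a double bond, C4-C9 drops to a single bond, C9-C7 rises to a double bond, C7-C6 drops to a single bond, and S1-C6 rises to a double bond. In the open-chain product, C2 stands at one end with its two methyl groups, and S1 stands at the other, bonded to C6 alone.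

The geometries come from B3LYP-D3(BJ)/def2-SVP; the barriers, electronic energies in the gas phase, count from the reactant at its lowest located minimum.

This step's barrier reads 21.6 kcal/mol at B3LYP-D3(BJ)/def2-SVP and 21.8 kcal/mol at B3LYP-D3(BJ)/def2-TZVP, a move by +0.2 kcal/mol.

Of its class 290 steps are computed alike: for them that move has a median of +0.3 kcal/mol, and eight of ten lie between +0.1 kcal/mol and +0.7 kcal/mol: this step lies inside that span.

At +0.3 kcal/mol the class's median move adds little, so the allowance matters most; for a next step computed alike, put the B3LYP-D3(BJ)/def2-TZVP barrier at the B3LYP-D3(BJ)/def2-SVP barrier plus the class's median, allowance 0.4 kcal/mol: the sum lay that near in eight of ten or more of the steps counted.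

The bare distance between this step's two barriers is 0.2 kcal/mol; adding the median gives 21.9 kcal/mol and leaves 0.1 kcal/mol: within the allowance.

This step is one of the 290 steps counted. On the same geometries the more reliable ωB97M-V/def2-TZVP gives this step a barrier of 30.0 kcal/mol.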